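`[Pd+:4]<-1(<-[P:6](C)(CCC[P:5]1(C)C)C)[CH2:3][CH2:1]c1ccc(cc1OCC=C(C)C)Nc1ncnc2occc12`

Next to Pd4 sit P5 and P6, each carrying methyl groups, and C3, a methylene carbon bonded to C1. P5 and P6 form a six-membered ring with the metal through their carbon chain. C1 holds H1 and an aryl ring, and that ring bears an ether chain ending in a dimethyl alkene and, through an amine nitrogen, a fused furan and pyrimidine. Let us put the step on the board: `[Pd+:4]<-1(<-[P:6](C)(CCC[P:5]1(C)C)C)[CH2:3][CH2:1]c1ccc(cc1OCC=C(C)C)Nc1ncnc2occc12>>[PdH+:4]<-1<-2(<-[CH2:3]=[CH:1]1c1c(cc(Nc3c4c(occ4)ncn3)cc1)OCC=C(C)C)<-[P:6](CCC[P:5]2(C)C)(C)C`

The drawing shows a beta-hydride elimination at cationic palladium. Arrows in the drawing mark atoms through which ligands lend electrons to the metal, and neighbouring carbons with arrows are held side-on as one unit. Behind coordinates and energies stands a neural network potential, OrbMol v2. By the drawing, Pd4-H1 forms, and C1-H1 breaks; C1 joins Pd4 as part of the bound alkene. The ligands on Pd4 at the start include bis(dimethylphosphino)propane. Reading the end of the drawing, we find C3 still on Pd4, the aryl ring still on C1, and the ether chain and the fused rings untouched by the step.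

Does Pd4 already reach for H1 before the step begins? At the start H1 and C1 are held by Pd4 in an agostic contact, which the drawing omits. Which atoms lie opposite each other on the metal at either end? On Pd4, C3 lies opposite P6 at the start and the former H1 opposite P5 at the end, and no rearranged form was examined. What charge does the whole carry, and does anything pair with it? The whole carries one positive charge, and the counterion was left out.

Now we walk the three points. How far does H1 leave C1 on the way up? C1-H1 runs from 1.19 Å in the first minimum to 1.70 Å at the saddle. How far along is its arrival at Pd4? Pd4-H1 is 1.59 Å at the saddle point and 1.57 Å in the second minimum. What does C1 do with the metal meanwhile? In the first minimum Pd4-C1 is 2.35 Å, at the saddle point 2.31 Å. Does C3 keep its hold as the alkene forms? In the first minimum Pd4-C3 is 2.03 Å, at the saddle point 2.15 Å, in the second minimum 2.29 Å. How does the carbon pair itself respond? C3-C1 goes from 1.50 Å in the first minimum to 1.41 Å at the saddle and to 1.37 Å in the second minimum. And what do P5 and P6 do across the three points? Pd4-P5 is 2.24 Å in the first minimum, 2.31 Å at the saddle and 2.35 Å in the second minimum, and Pd4-P6 is 2.34 Å in the first minimum, 2.28 Å at the saddle and 2.23 Å in the second minimum.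

We turn to the energies. OrbMol v2 approximates ωB97M-V/def2-TZVPD; a small network trained at this level on like steps corrected the electronic energies. Zero-point energy is missing from the electronic energies, and a hydrogen moves in this step. Gas-phase electronic energy is meant, measured from the starting minimum. From there the hydrogen crosses a 4.8 kcal/mol barrier. A single initial conformer underlies the barrier. The second minimum sits 2.4 kcal/mol above the first. One barrier of the step, forward or back, lies near the method's error.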